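Bonds to make, reading off `C[C:4](C)=[S+:8][O-:2].C1COC([C:7]#[CH:6])O1>>C[C:4]1(C)[S:8][O:2][CH:6]=[C:7]1C1OCCO1`: C4-C7 and O2-C6. On the other side of the ledger, C4-S8 drops to a single bond and the C7-C6 triple bond drops to a double bond. As drawn, from left to right, this step is a 1,3-dipolar cycloaddition of a sulfine (a thiocarbonyl oxide) to an alkyne.

The sulfine is `C[C:4](C)=[S+:8][O-:2]`: C4 carries two methyl groups and a double bond to S8, S8 has a formal positive charge, and O2, bonded to S8, has a formal negative charge. C4 and O2 are the two ends of this three-atom unit. The alkyne is `[CH:6]#[C:7]C1OCCO1`, with a terminal C6 that carries one hydrogen. C7 carries a saturated five-membered ring through that ring's carbon between two ring oxygens. As drawn, the dimethyl carbon C4 pairs with the substituted alkyne carbon C7, and O2 pairs with the hydrogen-bearing C6. What is new in `C[C:4]1(C)[S:8][O:2][CH:6]=[C:7]1C1OCCO1` is a five-membered ring of C4, S8, O2, C6 and C7, with a ring double bond and no formal charges.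

Counted from the complex of the two partners: electronic energies, gas phase, geometries from B3LYP-D3(BJ)/def2-SVP throughout. This step's barrier reads 20.7 kcal/mol at B3LYP-D3(BJ)/def2-SVP and 26.7 kcal/mol at B3LYP-D3(BJ)/def2-TZVP, a move by +6.0 kcal/mol. Over 50 steps of the class, computed alike, that change has a median of +4.8 kcal/mol; its middle eight tenths run from +3.8 kcal/mol to +5.7 kcal/mol: this step lies over the upper end of that span. For a next step of this class computed alike, add the class's median to its barrier at B3LYP-D3(BJ)/def2-SVP and allow 1.0 kcal/mol either way for the barrier at B3LYP-D3(BJ)/def2-TZVP: in the class itself that held for eight of ten or more of the steps. With nothing added this step's barriers at B3LYP-D3(BJ)/def2-SVP and at B3LYP-D3(BJ)/def2-TZVP lie 6.0 kcal/mol apart; once the median is added the distance is 1.2 kcal/mol (the sum: 25.5 kcal/mol): outside the allowance. This step belongs to the 50 steps counted.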